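What happens to the bonds in `c1ccc(CC[S:3][O:8][CH2:6][C:2]#[CH:9])cc1>>c1ccc(CC[S@@:3]([CH:9]=[C:2]=[CH2:6])=[O:8])cc1`, and how high is the barrier of this step?

As drawn, from left to right, this step is a [2,3]-sigmatropic rearrangement of a propargylic sulfenate to an allenyl sulfoxide.

Start with what sits on the reacting atoms in the sulfenate. S3 carries a two-carbon chain that ends in a phenyl ring, and neither the chain nor the ring has a bond that changes in this step. The other group on S3 is O8, joined to it by a single bond. O8 is bonded in turn to C6, a methylene carbon with two hydrogens. C6 is bonded to C2, an alkyne carbon that bears no hydrogen, and C2 is triply bonded to C9, the terminal carbon, which bears one hydrogen. Read along the molecule from sulfur, the reacting atoms run S3, O8, C6, C2, C9, and the two ends of that run are not bonded to each other in the sulfenate.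

Now take the bonds one at a time. C9-S3 forms, and this new bond joins the two ends of the run. C6-O8 breaks, which parts the three-carbon unit from oxygen. O8-S3 rises to a double bond. C2-C6 rises to a double bond as well. C9-C2 drops from a triple bond to a double bond. At the saddle point, these five reacting atoms form a ring. The product is a sulfoxide: S3 now bears the doubly bonded O8, the chain and C9, and it is drawn with one defined configuration. C9, C2 and C6 now make up an allene with a methylene end at C6.

Geometries from B3LYP-D3(BJ)/def2-SVP; on them electronic energies in the gas phase, barriers from the reactant at its lowest located minimum. The barrier of this step: 22.1 kcal/mol at B3LYP-D3(BJ)/def2-SVP; 22.1 kcal/mol at ωB97M-V/def2-TZVP; the move, 0.0 kcal/mol. Over 65 steps of the class, computed alike, that change has a median of +1.4 kcal/mol; its middle eight tenths run from 0.0 kcal/mol to +2.8 kcal/mol: this step lies at the lower edge of that span. A next step of this class computed alike: its barrier at B3LYP-D3(BJ)/def2-SVP plus the class's median, give or take 1.4 kcal/mol, is what to expect at ωB97M-V/def2-TZVP: it held in eight of ten or more of these steps. For this step the sum is 23.5 kcal/mol and the barrier at ωB97M-V/def2-TZVP 22.1 kcal/mol: 1.4 kcal/mol apart, within the allowance; with nothing added the two barriers lie 0.0 kcal/mol apart; this step is one of the 65 steps counted.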